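Start with what sits where in `COc1ccc([C@@H:8]2[CH:4]=[CH:9][O:6]2)cc1>>COc1ccc(/[CH:8]=[CH:4]/[CH:9]=[O:6])cc1`. On the left is a small ring of four atoms, with one oxygen in it and a para-methoxyphenyl group on its one saturated carbon. That carbon is C8. It carries the aryl group and one hydrogen, and it is bonded to O6 and to C4. C4 and C9 are the two ring carbons joined by the double bond, each with one hydrogen on it, and O6 links C9 back to C8. The methoxy group sits on the far side of the aryl ring from C8. On the right the ring is gone. C8 and C4 are joined by a trans double bond with the aryl group still on C8, and C9 is an aldehyde carbon with O6 as its carbonyl oxygen.

The drawn structures say what has to change. O6-C8 breaks. O6-C9 rises to a double bond, and C4-C8 rises to a double bond. C9-C4 drops to a single bond. None of the atoms of the aryl ring appear among these changes.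

As drawn, from left to right, this step is a four-electron ring opening of a 2H-oxete.

The forecaster reasoned that C8 would take on partial positive charge as O6-C8 stretched. It reasoned that the electron-rich aryl ring would ease that charge, and that the lone pair on O6 would help as well. The forecaster concluded that these effects should bring the barrier below that of a parent oxete. The forecaster assumed that forming a conjugated aldehyde would make the step strongly downhill. The forecaster argued that so downhill a step should reach its transition state early. The stretching of the bond and the twisting of the ring ends should run in one stage with a single maximum.

Now to the calculation. Energies are given in electronic energy at B3LYP-D3(BJ)/def2-SVP in the gas phase, unless something else is named, and a barrier is counted from the minimum at the reactant end of the path. By bond order is meant the Wiberg bond order in the IAO basis, by charge the IAO charge.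

A chemist reading this path wants one bond in view, and here that is O6-C8. Take a point near the start of the stretch in which the bonds change. 5% into the stretch of the path in which the bonds change, the electronic energy at B3LYP-D3(BJ)/def2-SVP in the gas phase stands at 5.1 kcal/mol above the minimum at the reactant end of the path; O6-C8 is 1.61 Å long (bond order 0.82).

Where does the transition state lie? The transition state comes at 53% of the stretch of the path in which the bonds change. For the breaking bond, O6-C8 is half changed at 54% of that stretch. The blind forecast that the transition state would be early does not hold: judged by how far the bond changes have come, the transition state is central.

How high is the climb to that saddle point? The climb comes out as a 14.3 kcal/mol barrier in electronic energy above the minimum at the reactant end of the path at B3LYP-D3(BJ)/def2-SVP in the gas phase. Alongside it stands an 18.8 kcal/mol barrier in electronic energy above the minimum at the reactant end of the path at ωB97M-V/def2-TZVP//B3LYP-D3(BJ)/def2-SVP in the gas phase. On the height, the blind forecast of 22.0 kcal/mol for the barrier in electronic energy above the minimum at the reactant end of the path at B3LYP-D3(BJ)/def2-SVP in the gas phase came out 7.7 kcal/mol too high.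

How do the bond changes run along the path? The blind forecast that the path would run in one stage holds: along the path the bonds change in one stage.

Now the molecule at the saddle point itself, with the breaking carbon-oxygen bond in view. 53% into the stretch of the path in which the bonds change, the electronic energy at B3LYP-D3(BJ)/def2-SVP in the gas phase stands at 14.3 kcal/mol above the minimum at the reactant end of the path; O6-C8 is 1.98 Å long (bond order 0.49). The point at 53% of that stretch is not the path's end: its energy stands 48.7 kcal/mol above the minimum at the product end of the path. The calculation gives a reaction energy of -34.4 kcal/mol in electronic energy between the minima at the two ends of the path at B3LYP-D3(BJ)/def2-SVP in the gas phase.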